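`C=C[N:9]=[CH2:1].[CH3:6][CH:7]=[CH2:4]`

At the saddle point of this step the reacting atoms form a ring of six: C1, N9, C4, C7, C6 and H6. Two molecules supply them. `C=C[N:9]=[CH2:1]` brings C1 and N9, joined by a double bond. `[CH2:4]=[CH:7][CH3:6]` brings the chain of C6, C7 and C4, with H6 on the methyl carbon C6.

What has to change around this ring? Two bonds form and one breaks: C6-H6 breaks, H6-C1 forms, and C4-N9 forms. The other three bonds of the ring change order. C6-C7 rises to a double bond, C7-C4 drops to a single bond, and C1-N9 drops to a single bond. The product is `[CH2:6]=[CH:7][CH2:4][N:9]([CH3:1])C=C`, in which N9 carries a methyl group, its original vinyl group and the new three-carbon chain.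

Where do the structures come from? The saddle point and the minima on both sides were optimised at B3LYP-D3(BJ)/def2-SVP. Every other level here is a single point on those geometries.

How high is the barrier at the geometry's own level? Energies are given in electronic energy at B3LYP-D3(BJ)/def2-SVP in the gas phase, unless something else is named, and a barrier is counted from the separated molecules. For this step the calculation gives a barrier of 29.1 kcal/mol in electronic energy above the separated molecules at B3LYP-D3(BJ)/def2-SVP in the gas phase.

What does the first single point give, with the dispersion term left out? The answer from B3LYP/def2-SVP is a barrier of 35.5 kcal/mol in electronic energy above the separated molecules at B3LYP/def2-SVP//B3LYP-D3(BJ)/def2-SVP in the gas phase. At B3LYP-D3(BJ)/def2-SVP, in electronic energy, the D3(BJ) dispersion term lowers the barrier, counted from the separated molecules, by 6.4 kcal/mol.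

The two remaining levels share one basis set. What barrier does M06-2X/def2-TZVP assign to this saddle point? This single point comes to a barrier of 36.2 kcal/mol in electronic energy above the separated molecules at M06-2X/def2-TZVP//B3LYP-D3(BJ)/def2-SVP in the gas phase. Set against B3LYP-D3(BJ)/def2-SVP, M06-2X/def2-TZVP//B3LYP-D3(BJ)/def2-SVP raises the barrier, counted from the separated molecules, by 7.1 kcal/mol, both in electronic energy in the gas phase.

And what does ωB97M-V/def2-TZVP assign to the same ring of six atoms at the saddle point? Here the computed value is a barrier of 38.6 kcal/mol in electronic energy above the separated molecules at ωB97M-V/def2-TZVP//B3LYP-D3(BJ)/def2-SVP in the gas phase. Set against B3LYP-D3(BJ)/def2-SVP, ωB97M-V/def2-TZVP//B3LYP-D3(BJ)/def2-SVP raises the barrier, counted from the separated molecules, by 9.5 kcal/mol, both in electronic energy in the gas phase.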